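`C[C:4](=[O:9])[C:5](c1ccco1)=[C:8]=[O:3].C[CH:10]=[O:7]>>C[C:4]1=[C:5](c2ccco2)[C:8](=[O:3])[O:7][C@H:10](C)[O:9]1`

`CC(=O)[C:5]([C:4](C)=[O:9])=[C:8]=[O:3].C[CH:10]=[O:7]>>CC(=O)[C:5]1=[C:4](C)[O:9][C@@H:10](C)[O:7][C:8]1=[O:3]`

One class holds both reactions shown: taken from left to right as drawn, either one is a [4+2] cycloaddition of an alpha-oxoketene with a carbonyl compound to a 1,3-dioxin-4-one.

The one change: the group on C5 is a 2-furyl group in the 2-furyl member and a second acetyl group in the acetyl member. Left-hand side, both members: two separate molecules, the alpha-oxoketene and acetaldehyde. In the ketene, C5 is double-bonded to C8, C8 is double-bonded to O3, and C5 also carries the carbonyl carbon C4, which is double-bonded to O9. In acetaldehyde, C10 is double-bonded to O7. Right-hand side, both members: one molecule. It contains a six-membered ring. New on the right are O9-C10 and C8-O7, and these two bonds close the ring C4, C5, C8, O7, C10, O9. No pair of atoms comes apart entirely. C4-O9 drops to a single bond, as do C5-C8 and C10-O7, and C4-C5 rises to a double bond. The changed group sits directly on C5, an atom whose bonds change, on both sides: on the ketene carbon at the left and on a ring carbon at the right. The second acetyl group of the acetyl member stands outside the new ring.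

Which member has the lower, that is the more negative, reaction energy is said only for differences above 1.0 kcal/mol; the four numbers rest on the structures optimised at B3LYP-D3(BJ)/def2-SVP; neither the kind of energy nor the medium changes: each number is an electronic reaction energy in the gas phase; one definition serves both members: right-hand side less left-hand side, taken between the separate, relaxed molecules of the two sides.

The reaction energies at B3LYP-D3(BJ)/def2-SVP are -36.6 kcal/mol (the 2-furyl member) and -33.7 kcal/mol (the acetyl member); the 2-furyl member's reaction energy is the lower of the two, by 2.9 kcal/mol.

For the reaction energy at B3LYP-D3(BJ)/def2-TZVP the calculation returns -28.4 kcal/mol for the 2-furyl member and -25.3 kcal/mol for the acetyl member: the 2-furyl member is lower in reaction energy by 3.1 kcal/mol.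

The difference, the acetyl member's reaction energy less the 2-furyl member's, is what a formal exchange would cost or give: the acetyl member's reaction forwards together with the 2-furyl member's backwards.

Putting B3LYP-D3(BJ)/def2-TZVP in place of B3LYP-D3(BJ)/def2-SVP shifts the 2-furyl member's reaction energy by +8.2 kcal/mol and the acetyl member's by +8.4 kcal/mol: the difference goes from +2.9 kcal/mol to +3.1 kcal/mol, a change of 0.2 kcal/mol.

The count for this class covers 828 pairs built from 470 reactions: the median shift of a reaction energy is 7.5 kcal/mol in size, the median change of a difference 0.5 kcal/mol; eight in ten differences change by 1.0 kcal/mol or less; ranking is possible at B3LYP-D3(BJ)/def2-SVP for 555 pairs: at B3LYP-D3(BJ)/def2-TZVP the ranking comes out the same in 506, opposite in none, too close to call in 49; this pair was itself counted for the class.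

On a further pair from this class, the difference at B3LYP-D3(BJ)/def2-SVP serves as the estimate at B3LYP-D3(BJ)/def2-TZVP, to within 1.0 kcal/mol eight times out of ten; the lower member stays the lower in 506 of 555 pairs that can be ranked; a difference changes by 0.5 kcal/mol in the median, a reaction energy on its own shifts by 7.5 kcal/mol: at least twice as much; what is measured is the change of level, not the error of either level.

For this pair the rule is off by 0.2 kcal/mol, a miss within the 1.0 kcal/mol that covers eight pairs in ten; the ranking is the same both times: the 2-furyl member lies lower at B3LYP-D3(BJ)/def2-SVP and at B3LYP-D3(BJ)/def2-TZVP.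

How often such an estimate holds was counted on some computed cases of the class; for further cases it may hold less often.

The reaction energies are better taken from ωB97M-V/def2-TZVP, which on the same geometries gives -34.8 kcal/mol for the 2-furyl member and -31.7 kcal/mol for the acetyl member.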